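In the reaction as drawn, `C[C:11]1=[CH:3][CH2:5][CH2:6][CH:12]=[C:7]1F.N#C/[CH:4]=[CH:2]\C#N>>C[c:11]1[cH:3][cH:5][cH:6][cH:12][c:7]1F.N#C[CH2:4][CH2:2]C#N`, the reacting atoms of the ring are C5 and C6, two adjacent methylene carbons of a six-membered cyclohexadiene; C5 has the ring carbon C3 as its other neighbour and C6 has C12, each of these bearing one hydrogen, while the methyl group stands on C11 and the fluorine on C7, the two carbons that link C3 to C12. The reacting atoms of the alkene are C4 and C2, joined by a double bond; each bears one hydrogen and one cyano group, and the two cyano groups stand cis. As drawn, from left to right, this step is a transfer of two hydrogens from a dihydroarene to an alkene, drawn as one step. The bonds H5-C5 and C6-H6 break, and the bonds H5-C4 and H6-C2 form, which carries H5 from C5 to C4 and H6 from C6 to C2. C4-C2 drops to a single bond. C5-C6, C5-C3 and C6-C12 gain double-bond character, and C11-C3 and C12-C7, drawn double in the cyclohexadiene, become bonds of a benzene ring. New in the products are that benzene ring, in which C5 and C6 each bear one hydrogen, and a dinitrile in which C4 and C2 each bear two hydrogens and a cyano group. One level throughout, B3LYP-D3(BJ)/def2-SVP, gas phase, geometries and harmonic frequencies included; in this class two molecules meet at the saddle point; each barrier is taken from the separated molecules. To the electronic barrier is added the change in zero-point energy, the energy that a molecule's vibrations keep even at absolute zero. This step shows 20.3 kcal/mol as electronic barrier and 17.0 kcal/mol with zero-point energy, hence a correction of -3.3 kcal/mol. Over 50 counted steps of the class: a median correction of -3.1 kcal/mol, -3.6 kcal/mol to -2.4 kcal/mol for four in five; this step's correction lies inside that range. To estimate a further step of this class, take 3.1 kcal/mol off its electronic barrier and expect to be within 0.7 kcal/mol, as for at least four in five counted steps. For this step the median correction gives 17.2 kcal/mol, the computed barrier 17.0 kcal/mol: a gap of 0.2 kcal/mol, inside the margin. With the geometries unchanged, a better level, ωB97M-V/def2-TZVP, gives this step an electronic barrier of 31.0 kcal/mol.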